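In `C=C[C:7](O)([C-:5]=[NH2+:1])[C:8](=O)O>>C=C/[C:7](O)=[C:5](/[C:8](=O)O)[NH2:1]` the bond to be made is C8-C5 and the bond to be broken is C8-C7. What changes in this step is this: a carbon-carbon bond forms, a carbon-carbon bond breaks, a carbon-carbon single bond becomes a double bond and a carbon-nitrogen double bond becomes a single bond; the class of this step holds steps that start from one molecule, taken from a public data set and computed anew, that share one pattern of such changes with it. The class takes in which changing bonds share an atom and leaves out all else in a structure; in size the members go up to 9 non-hydrogen atoms.

What is the starting molecule? Its centre is C7, a carbon with four neighbours: a hydroxyl oxygen, a vinyl group, the carboxylic acid carbon C8, and C5. C5 bears no hydrogen. It carries a formal negative charge and is double-bonded to N1, which carries a formal positive charge and two hydrogens. The molecule as a whole is neutral.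

Which other bonds change, and what do the reacting atoms form? C5-N1 drops to a single bond, and C7-C5 rises to a double bond. At the saddle point three of the four labelled atoms, C5, C7 and C8, form a ring, and N1 lies outside it.

What does each reacting atom bear in the product? C7 now bears the hydroxyl and vinyl groups beside its double bond. C5 bears the carboxylic acid group and an amino group, whose nitrogen is N1, and neither C5 nor N1 carries a formal charge.

In this class one molecule passes through the saddle point; level, geometries and harmonic frequencies: B3LYP-D3(BJ)/def2-SVP, gas phase; both barriers count from the minimum at the reactant end of the path. The energy that vibrations keep at absolute zero, the zero-point energy, differs between starting point and saddle point: that difference is added to the electronic barrier. The electronic barrier of this step, 23.7 kcal/mol, becomes 22.2 kcal/mol with zero-point energy: the correction amounts to -1.5 kcal/mol. Counted over 114 of the class's steps, the correction has a median of -1.7 kcal/mol; the middle four fifths reach from -2.2 kcal/mol to -1.3 kcal/mol; the step told here lies inside that range. On a further step of the class take 1.7 kcal/mol off the electronic barrier and keep a margin of 0.5 kcal/mol: that held in at least four of five counted steps. Here: 22.0 kcal/mol with the median correction, 22.2 kcal/mol by the calculation: 0.2 kcal/mol apart, inside the margin.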